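In the ring of `COC(=O)[c:6]1[cH:1][cH:9][cH:2]oc1=O`, C6 carries the ester group and stands next to the lactone carbonyl, while C2 is bonded to the ring oxygen. C1 and C9 link these two ring carbons and carry only hydrogen. In `[CH2:3]=[CH:8]C(F)(F)F`, C8 carries the trifluoromethyl group and C3 is a bare methylene end. The whole step is drawn as `COC(=O)[c:6]1c(=O)o[cH:2][cH:9][cH:1]1.FC(F)(F)[CH:8]=[CH2:3]>>COC(=O)[C@:6]12C(=O)O[C@H:2]([CH:9]=[CH:1]1)[C@@H:8](C(F)(F)F)[CH2:3]2`. The step drawn here, read from left to right, is a Diels-Alder reaction of a 2-pyrone with an alkene. Two bonds form, C6-C3 and C2-C8. C3-C8 drops to a single bond, as do C6-C1 and C9-C2, and C1-C9 gains double-bond character.

The forecaster judged both partners electron-poor. It reasoned that the orbital interaction would be weak, and it expected the ring to give up its stabilisation before much bonding was gained. That should push the barrier up. The forecaster reasoned that neither pairing of reacting carbons would be strongly polarised. C6-C3 should still change before C2-C8. The forecaster argued that the ester on C6 would conjugate with the developing bond. It expected the unsubstituted C3 to meet C6 freely, and it expected the trifluoromethyl group on C8 to hold back C2-C8 on its way past the ring oxygen. Two electron-poor partners should place the transition state in a central position, with both bonds partly formed. The forecaster assumed one continuous stage with no hidden intermediate.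

Unless something else is named, an energy here is an electronic energy at B3LYP-D3(BJ)/def2-SVP in the gas phase, and a barrier is counted from the complex of the two partners. The bond orders are of Wiberg's kind, in the IAO basis. Where does the transition state lie? The transition state comes at 49% of the stretch of the path in which the bonds change. At the saddle point, C6-C3 and C2-C8 are the bonds to look at: 49% into the stretch of the path in which the bonds change, the electronic energy at B3LYP-D3(BJ)/def2-SVP in the gas phase stands at 24.2 kcal/mol above the complex of the two partners; C6-C3 is 2.23 Å long (bond order 0.37), C2-C8 is 2.19 Å long (0.38). For the climb to this point, the calculation gives a barrier of 26.6 kcal/mol in electronic energy above the complex of the two partners at ωB97M-V/def2-TZVP//B3LYP-D3(BJ)/def2-SVP in the gas phase. The path itself has a barrier of 24.2 kcal/mol in electronic energy above the complex of the two partners at B3LYP-D3(BJ)/def2-SVP in the gas phase. The blind forecast of 22.0 kcal/mol for the barrier in electronic energy above the complex of the two partners at B3LYP-D3(BJ)/def2-SVP in the gas phase came out 2.2 kcal/mol too low. Regarding the position of the saddle point, the blind forecast that the transition state would be central does not hold: the two forming bonds have made 39% of their change in bond order at the transition state, on average: by that measure (under 40% early, over 60% late) it is early; where it lies on the way, in per cent of the stretch, is another measure.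

Which of the two forming bonds changes first? C2-C8 and C6-C3 are about equally far along at the transition state. C6-C3 reaches half of its change at 57% of the stretch of the path in which the bonds change, and C2-C8 reaches half of its change at 56% of that stretch. The blind forecast that C6-C3 would change before C2-C8 along the path stays open: the calculation does not settle it. For the shape of the path, the forecast that the path would run in one stage holds: along the path the bonds change in one stage.

Beyond the saddle point, C6-C3 and C2-C8 are again the bonds to look at: 98% into the stretch of the path in which the bonds change, the electronic energy at B3LYP-D3(BJ)/def2-SVP in the gas phase stands at 7.7 kcal/mol below the complex of the two partners; C6-C3 is 1.73 Å long (bond order 0.88), C2-C8 is 1.64 Å long (0.92). At 98% of that stretch the path is not yet at its end: the energy there lies 11.0 kcal/mol above the minimum at the product end of the path. The step has a reaction energy in electronic energy between the minima at the two ends of the path at B3LYP-D3(BJ)/def2-SVP in the gas phase that comes to -18.7 kcal/mol. This step's reaction energy is better taken from ωB97M-V/def2-TZVP, which on the same geometries gives -25.8 kcal/mol.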